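`C[C@@H:1](O)[C:3](N)=[O:8]`

Look at three atoms, C1, C3 and O8: at the saddle point they form the ring in which the bonds change, and you can find them with their labels in the reaction as drawn, `C[C@@H:1](O)[C:3](N)=[O:8]>>C[C@@H:1](O)[O+:8]=[C-:3]N`. A class here gathers steps in which the same bonds change; in this step a carbon-oxygen bond forms and a carbon-carbon bond breaks; its fellow members are steps that start from one molecule, from two public data sets, recomputed here. For the class it counts which bonds change and which of them share an atom, nothing else in the molecule; no member has more than 9 non-hydrogen atoms. What is the starting molecule? It is the primary amide of lactic acid. What sits at C1? A methyl group, a hydroxyl group and a hydrogen, along with the bond to C3. And at C3? This is the carbonyl carbon of the amide, and it carries an amino group and a double bond to O8. In the reactant, O8 is bonded to C3 alone, and it has no bond to C1. Which bonds change, then? C1-O8 forms and C1-C3 breaks, and C1 is the atom that these two bonds share. What is new in the product? C1 now bears two oxygen atoms, its hydroxyl oxygen and O8. O8 links C1 to C3 and carries a formal positive charge. C3, bonded to O8 and to its amino group, carries a formal negative charge, and the molecule as a whole stays neutral. Measured from the minimum at the reactant end of the path, the two barriers share one level, B3LYP-D3(BJ)/def2-SVP, which also gave geometries and harmonic frequencies; the gas counts as ideal, 1 atm, 298.15 K; in this class one molecule passes through the saddle point. A Gibbs free energy of activation adds to the electronic barrier the changes in zero-point energy, thermal enthalpy and, times minus the temperature, entropy. This step's barrier goes from 94.8 kcal/mol in electronic energy to 92.0 kcal/mol in free energy: by -2.8 kcal/mol. By itself the entropy term is -0.4 kcal/mol: on one molecule's way to the saddle point, translation and nearly all rotation stay as they were. Counted over 44 of the class's steps, the correction has a median of -2.0 kcal/mol; the middle four fifths reach from -2.9 kcal/mol to -1.0 kcal/mol; the step told here lies inside that range. With only the electronic barrier of a further step in hand: take off 2.0 kcal/mol, keep 1.0 kcal/mol as margin; at least four of five counted steps lay inside. 94.8 kcal/mol less 2.0 kcal/mol leaves 92.8 kcal/mol; computed: 92.0 kcal/mol; the gap, 0.8 kcal/mol, lies inside the margin.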